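What happens when this ketene meets acetylene, and how high is the climb?

Let us begin with what is drawn: `COC(OC)[C:8](=[C:1]=[O:3])[C:10](C)=[O:2].[CH:6]#[CH:5]>>COC(OC)[c:8]1[c:1](=[O:3])[cH:5][cH:6][o:2][c:10]1C`. The atom C8 bears three groups: the dimethoxymethyl group, the ketene carbon C1 with its oxygen O3, and the acyl carbon C10. That acyl carbon carries a methyl group and the carbonyl oxygen O2. The partner `[CH:6]#[CH:5]` has hydrogens alone on C5 and C6. Two bonds form, C1-C5 and O2-C6. The drawn product `COC(OC)c1c(C)occc1=O` has a six-membered ring. As drawn, from left to right, this step is a [4+2] cycloaddition of an alpha-oxoketene with an alkyne to a 4H-pyran-4-one.

From the structures one would expect C1 to be the most electrophilic site of the four atoms O2, C10, C8 and C1. The forecaster reasoned that whatever donation acetylene made would go to C1, so C1-C5 should change before O2-C6. The oxygen O2 was thought to be a poor nucleophile. The forecaster pictured O2-C6 closing in a distinct later phase behind the saddle point, which would give a path in two stages. The forecaster judged that the transition state would be central. It also reasoned that acetylene would be a reluctant partner, and that the reactive ketene would make up for part of this.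

Now to the calculation. Throughout, barriers are counted from the complex of the two partners; unless something else is named they are given in electronic energy, in the gas phase, at B3LYP-D3(BJ)/def2-SVP. Charges are IAO charges and bond orders are Wiberg bond orders in the IAO basis.

Watch O2-C6 and C1-C5 on the climb. 24% into the stretch of the path in which the bonds change, the electronic energy at B3LYP-D3(BJ)/def2-SVP in the gas phase stands at 22.8 kcal/mol above the complex of the two partners; O2-C6 is 2.19 Å long (bond order 0.15), C1-C5 is 2.19 Å long (0.22).

Where does the transition state lie? The transition state lies at 34% of the stretch of the path in which the bonds change.

The calculation assigns this saddle point a barrier of 29.6 kcal/mol in electronic energy above the complex of the two partners at ωB97M-V/def2-TZVP//B3LYP-D3(BJ)/def2-SVP in the gas phase. The path's own profile has a barrier of 24.1 kcal/mol in electronic energy above the complex of the two partners at B3LYP-D3(BJ)/def2-SVP in the gas phase. The blind forecast of 22.0 kcal/mol for the barrier in electronic energy above the complex of the two partners at B3LYP-D3(BJ)/def2-SVP in the gas phase lies 2.1 kcal/mol under the calculated value.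

Turning to where the saddle point sits, the blind forecast that the transition state would be central does not hold: the two forming bonds have made 26% of their change in bond order at the transition state, on average: by that measure (under 40% early, over 60% late) it is early; where it lies on the way, in per cent of the stretch, is another measure.

Do C1-C5 and O2-C6 change together or one after the other? C1-C5 is half changed at 47% of the stretch of the path in which the bonds change, and O2-C6 is half changed at 55% of that stretch. The blind forecast that C1-C5 would change before O2-C6 along the path has the numbers leaning in its favour: they put C1-C5 ahead, though not by enough on every measure for a firm call.

What of the shape of the whole path? The forecast that the path would run in two stages does not hold: the path runs in one stage.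

Look again at O2-C6 and C1-C5. 75% into the stretch of the path in which the bonds change, the electronic energy at B3LYP-D3(BJ)/def2-SVP in the gas phase stands at 9.5 kcal/mol below the complex of the two partners; O2-C6 is 1.71 Å long (bond order 0.81), C1-C5 is 1.64 Å long (0.88).

The point at 75% of that stretch is not the path's end: its energy stands 43.4 kcal/mol above the minimum at the product end of the path. The step has a reaction energy in electronic energy between the minima at the two ends of the path at B3LYP-D3(BJ)/def2-SVP in the gas phase that comes to -52.9 kcal/mol.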